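`C#C[C@H:6]1[N:4]([CH3:2])[CH2:1]1`

The bonds of this step change in a ring of four atoms at the transition state: C1, C2, N4 and C6. The reaction as drawn is `C#C[C@H:6]1[N:4]([CH3:2])[CH2:1]1>>C#C[C@H:6]([N:4]=[CH2:1])[CH3:2]`. The reactant is a three-membered ring of N4, C1 and C6, with the methyl carbon C2 on N4 and an ethynyl group on C6. In the product C2 stands on C6, N4 is still joined to C6, and the methylene carbon C1 is doubly bonded to N4, so the three-membered ring is gone. Reading the two drawings against each other gives the changes: C2-C6 forms, C1-C6 breaks, C2-N4 breaks, and N4-C1 rises to a double bond. The methyl group thus moves from nitrogen to the neighbouring carbon while the ring opens.

The path is followed here from the reactant end to the product end. The level is B3LYP-D3(BJ)/def2-SVP in the gas phase and the energies are given in electronic energy, unless something else is named; a barrier is counted from the minimum at the reactant end of the path. Here by bond order is meant the Wiberg bond order in the IAO basis. The path runs in one stage. The atoms to look at are C2, N4, C6 and C1, with the three bonds C2-C6, C2-N4 and C1-C6 in view. In the calculation, at 25% of the stretch of the path in which the bonds change the electronic energy at B3LYP-D3(BJ)/def2-SVP in the gas phase is 92.9 kcal/mol above the minimum at the reactant end of the path, with C2-C6 at 1.92 Å (bond order 0.40), C1-C6 at 1.50 Å (0.91), C2-N4 at 1.90 Å (0.54).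

Where on this stretch does the transition state lie? The transition state comes at 31% of the stretch of the path in which the bonds change. How is it placed by the bond changes themselves? Judged by how far the bond changes have come at the transition state, 41% on average (under 40% early, over 60% late), the transition state is central; the per cent of the stretch says where it lies on the way, which is another measure. How high does it stand? The calculation gives a barrier of 94.4 kcal/mol in electronic energy above the minimum at the reactant end of the path at B3LYP-D3(BJ)/def2-SVP in the gas phase. Beside it stands a barrier of 91.5 kcal/mol in electronic energy above the minimum at the reactant end of the path at ωB97M-V/def2-TZVP//B3LYP-D3(BJ)/def2-SVP in the gas phase. Of the bonds at C2 and the bond C1-C6, which has come further at the transition state? At the transition state, C1-C6 is less advanced than C2-C6, and C2-N4 is further along than C1-C6 at the transition state.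

Do the three bonds change together or one after the other? Along the path C1-C6 lags behind C2-C6, and along the path C1-C6 lags behind C2-N4. How far along the stretch does each bond go through its change? C2-C6 reaches half of its change at 30% of the stretch of the path in which the bonds change, C1-C6 reaches half of its change at 74% of that stretch, and C2-N4 reaches half of its change at 26% of that stretch.

The bond to look at next is C1-C6, and with it the atoms C1 and C6. The calculation finds that at 74% of the stretch of the path in which the bonds change the electronic energy at B3LYP-D3(BJ)/def2-SVP in the gas phase is 69.4 kcal/mol above the minimum at the reactant end of the path, with C2-C6 at 1.54 Å (bond order 0.96), C1-C6 at 1.78 Å (0.48), C2-N4 at 2.30 Å (0.04). The point at 74% of that stretch is not the path's end: its energy stands 82.7 kcal/mol above the minimum at the product end of the path. The step has a reaction energy in electronic energy between the minima at the two ends of the path at B3LYP-D3(BJ)/def2-SVP in the gas phase that comes to -13.3 kcal/mol.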